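`C[C:8]1(C)[S:9][CH:4]=[CH:5][CH:3]=[C:1]1c1ccccc1`

Two methyl groups sit on C8 and a phenyl group sits on its ring neighbour C1 in the reaction as drawn: `C[C:8]1(C)[S:9][CH:4]=[CH:5][CH:3]=[C:1]1c1ccccc1>>C[C:8](C)=[C:1](c1ccccc1)/[CH:3]=[CH:5]\[CH:4]=[S:9]`. The step drawn here, read from left to right, is a six-electron ring opening of a 2H-thiopyran, in which the bond from sulfur to the saturated ring carbon breaks, to an open-chain thiocarbonyl compound with a cis middle double bond. The starting material is a six-membered ring of one sulfur and five carbons. S9 is bonded to C8 and to C4, and both of these bonds are single as drawn. C8 is the saturated ring carbon and carries no hydrogen. C1 has a double bond to C3, C3 a single bond to C5, and C5 a double bond to C4; C3, C5 and C4 each bear one hydrogen. S9-C8 breaks, and the ring opens to a chain. S9-C4 rises to a double bond, C8-C1 rises to a double bond and C3-C5 rises to a double bond. C1-C3 drops to a single bond and C5-C4 drops to a single bond. The new chain has S9 at one end, bonded to C4 alone, and C8 with its two methyl groups at the other. One level throughout, B3LYP-D3(BJ)/def2-SVP, gas phase, geometries and harmonic frequencies included; in this class one molecule passes through the saddle point; each barrier is taken from the reactant at its lowest located minimum. Zero-point energy is what a molecule's vibrations keep at absolute zero; a barrier takes in its change from starting point to saddle point. The electronic barrier of this step, 22.6 kcal/mol, becomes 21.3 kcal/mol with zero-point energy: the correction amounts to -1.3 kcal/mol. 53 steps counted for the class: a median correction of -1.4 kcal/mol, four in five between -1.5 kcal/mol and -1.2 kcal/mol; this step's correction lies inside that range. On a further step of the class take 1.4 kcal/mol off the electronic barrier and keep a margin of 0.2 kcal/mol: that held in at least four of five counted steps. The rule's answer for this step is 21.2 kcal/mol, the calculated barrier 21.3 kcal/mol; they part by 0.1 kcal/mol: inside the margin. B3LYP-D3(BJ)/def2-SVP puts this step's electronic barrier too low: on the same geometries ωB97M-V/def2-TZVP gives 30.7 kcal/mol.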